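The forecaster had the drawn structures, the bonds that change, the level, the medium and the questions; it had no number of the calculation. The reaction as drawn is `CC[CH:4]=[N+:6]=[N-:5].C[C:8]#[C:2]C1CCC1>>CC[C@H:4]1[N:6]=[N:5][C:8](C)=[C:2]1C1CCC1`.

The step drawn here, read from left to right, is a 1,3-dipolar cycloaddition of a diazo compound to an alkyne.

Partner A is `CC[CH:4]=[N+:6]=[N-:5]`, which bears C4, N5 and N6, and partner B is `C[C:8]#[C:2]C1CCC1`, which bears C2 and C8. In the drawing C4 carries an ethyl group and a hydrogen and is doubly bonded to N6, which is joined to N5. N6 bears the formal positive charge and N5 the formal negative one. C2 and C8 share a triple bond; C2 carries a cyclobutyl group and C8 a methyl group. Two bonds form, C4-C2 and N5-C8, and a ring of five atoms closes: C4, N6, N5, C8 and C2. C4-N6 drops to a single bond, and C2-C8 drops to a double bond.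

What would the barrier be? The forecaster reasoned that the alkyne carried no conjugating or withdrawing group, so the frontier-orbital gap should be fairly large. It expected a barrier above those of activated alkynes.

How long would the two forming bonds be at the transition state? The forecaster reasoned that C4 would attack the alkyne carbon with the cyclobutyl group. It reasoned that this bond would form more reluctantly and stay longer. It argued that a carbon-carbon bond should be longer by nature than a carbon-nitrogen bond. N5-C8 was expected to be the shorter of the two.

How would the transition state look? The forecaster reasoned that the step should be strongly exothermic and that a diazo compound should be a reactive dipole. It expected a transition state resembling the reactants, and it concluded that the position would be early.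

Which frontier orbitals lie nearest each other? The calculation places the HOMO of partner B at -6.7 eV at B3LYP-D3(BJ)/def2-SVP and the LUMO of partner A at -1.2 eV at B3LYP-D3(BJ)/def2-SVP. The gap from the HOMO of partner B to the LUMO of partner A at B3LYP-D3(BJ)/def2-SVP, 5.5 eV, is smaller than the gap from the HOMO of partner A to the LUMO of partner B at B3LYP-D3(BJ)/def2-SVP, 6.9 eV.

Now the energies. Unless the sentence names something else, read every energy as electronic energy at M06-2X/def2-TZVP on geometries from B3LYP-D3(BJ)/def2-SVP in the gas phase and every barrier as measured from the complex of the two partners.

What does the transition state cost each partner, and what comes back from their contact? The 16.6 kcal/mol of electronic energy to distort partner A, the 10.7 kcal/mol of electronic energy to distort partner B and the electronic interaction energy of -14.5 kcal/mol between them add up to the barrier of 12.8 kcal/mol in electronic energy above the separated molecules at B3LYP-D3(BJ)/def2-SVP in the gas phase.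

How high is the climb from the complex? It comes out as a barrier of 21.6 kcal/mol in electronic energy above the complex of the two partners at M06-2X/def2-TZVP//B3LYP-D3(BJ)/def2-SVP in the gas phase. The blind forecast of 20.0 kcal/mol for the barrier in electronic energy above the complex of the two partners at M06-2X/def2-TZVP//B3LYP-D3(BJ)/def2-SVP in the gas phase proved 1.6 kcal/mol too low, which counts as a hit. Over the whole step the calculation gives a -48.8 kcal/mol reaction energy in electronic energy between the minima at the two ends of the path at M06-2X/def2-TZVP//B3LYP-D3(BJ)/def2-SVP in the gas phase.

How long are the forming bonds at the saddle point? The optimised structure has a C4-C2 distance of 2.27 Å at the transition state. The forecast of 2.30 Å for C4-C2 proved 0.03 Å too long, which counts as a hit. For the other forming bond the computed structure has an N5-C8 distance of 2.32 Å. The forecast of 2.20 Å for N5-C8 proved 0.12 Å too short, which counts as a hit. But the guess that N5-C8 would be the shorter of the two did not hold.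

Now the look of the transition state: by bond order is meant the Wiberg bond order in the IAO basis, by charge the IAO charge, at B3LYP-D3(BJ)/def2-SVP. Along the path the bonds change in one stage. The ring closes on a C4-C2 distance of 1.50 Å at the product end of the path and an N5-C8 distance of 1.44 Å. Inside the partners the calculation has C2-C8 with a bond order of 2.49 at the transition state, N6-N5 with a bond order of 2.27 and C4-N6 with a bond order of 1.30. C4-C2 stands at 29% of its change in bond order, and N5-C8 stands at 23% of its change in bond order. On average the two forming bonds stand at 26% of their change in bond order. The blind forecast that the transition state would be early holds: this is an early transition state.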